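`C[C:6]1=[CH:3][CH2:1][S:8](=O)(=O)[CH2:4][CH:5]=[C:7]1c1ncco1`

Two methylene carbons, C1 and C4, each with two hydrogens, stand on either side of the sulfur S8, which carries two oxygen atoms and closes a seven-membered ring. Each of these methylene carbons has an alkene carbon as its neighbour: C1 is bonded to C3, and C4 is bonded to C5. C3 and C5 each bear one hydrogen. C3 is double-bonded to C6, C5 is double-bonded to C7, and a single bond joins C6 to C7. C6 carries a methyl group. C7 carries an oxazole ring, attached through the ring carbon that lies between its nitrogen and its oxygen. The step as drawn is `C[C:6]1=[CH:3][CH2:1][S:8](=O)(=O)[CH2:4][CH:5]=[C:7]1c1ncco1>>C/[C:6]([CH:3]=[CH2:1])=[C:7](\c1ncco1)[CH:5]=[CH2:4].O=[S:8]=O`. The step drawn here, read from left to right, is a cheletropic loss of sulfur dioxide from a 2,7-dihydrothiepine 1,1-dioxide to a hexa-1,3,5-triene whose middle double bond is cis along the chain. In the triene that forms, the chain runs cis through the middle double bond, so the two other groups on that bond, one of them a methyl group, stand cis to each other; whether the bond is labelled E or Z depends only on the priority ranks of its groups. C1-S8 breaks and C4-S8 breaks, and S8 departs with its two oxygen atoms as sulfur dioxide. In the carbon chain that remains, C3-C6 drops to a single bond and C7-C5 drops to a single bond. C1-C3 rises to a double bond, C5-C4 rises to a double bond, and C6-C7 rises to a double bond. C1 and C4 are now terminal methylene carbons. C6 carries a vinyl group as well as its methyl group, and C7 carries a vinyl group as well as its oxazole ring. Electronic energies in the gas phase, barriers from the reactant at its lowest located minimum; both levels on geometries from B3LYP-D3(BJ)/def2-SVP. +3.1 kcal/mol: by so much this step's barrier moves from M06-2X/def2-TZVP, 36.9 kcal/mol, to ωB97M-V/def2-TZVP, 40.0 kcal/mol. For that change the class's median is +2.7 kcal/mol over 109 steps computed alike; eight of ten lie between +2.5 kcal/mol and +3.0 kcal/mol; this step lies over the upper end of that span. For a next step computed alike expect the barrier at ωB97M-V/def2-TZVP within 0.3 kcal/mol of its barrier at M06-2X/def2-TZVP plus the class's median: the sum lay that near in eight of ten or more of the steps counted. This step's own two misses: 3.1 kcal/mol with nothing added, 0.4 kcal/mol with the median added (39.6 kcal/mol against 40.0 kcal/mol); the second is outside the allowance. This step is itself among the 109 steps counted.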